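Question: what does the step `C/[N:8]=[N+:3](\C)[N-:2]c1ccccc1.FC(F)[C:5]#[CH:1]>>C[N:8]1[N:3](C)[N:2](c2ccccc2)[C:5](C(F)F)=[CH:1]1` build from its two reactants, and which bonds change on the way?

In `C/[N:8]=[N+:3](\C)[N-:2]c1ccccc1`, a methyl group sits on N8 and a phenyl group on N2, while the middle atom N3, which takes no new bond, bears a second methyl group. In `FC(F)[C:5]#[CH:1]`, C1 carries a hydrogen and C5 carries a difluoromethyl group, whose carbon holds two fluorines and one hydrogen.

The step drawn here, read from left to right, is a 1,3-dipolar cycloaddition of an azimine to an alkyne.

The azimine is an open chain of three nitrogens, with a double bond between N8 and N3 and a single bond between N3 and N2. N3 carries a formal positive charge and N2 a formal negative charge. The alkyne brings the triple bond C1-C5. The product is `C[N:8]1[N:3](C)[N:2](c2ccccc2)[C:5](C(F)F)=[CH:1]1`. Two bonds are new on this side: N8-C1 forms at one end of the chain, and N2-C5 forms at the other. No connection between two atoms is gone, but two multiple bonds change. N8-N3 drops to a single bond, and C1-C5 drops to a double bond. N8, N3, N2, C5 and C1 now make up a five-membered ring of three nitrogens and two carbons. Each of the three nitrogens has three single bonds in the product, and the formal charges of the azimine have disappeared, as the product is drawn neutral at every atom.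

Reaction energies are differences between the separate, relaxed molecules of the two sides; the energies are electronic, in the gas phase; the geometries come from B3LYP-D3(BJ)/def2-SVP and stay the same at both levels.

This step's reaction energy reads -57.0 kcal/mol at M06-2X/def2-TZVP and -60.2 kcal/mol at ωB97M-V/def2-TZVP; that is a shift of -3.2 kcal/mol.

Within the class, over 413 counted steps, the shift has its median at -2.8 kcal/mol; -3.7 kcal/mol to -1.8 kcal/mol holds eight of ten; this step is among those counted and lies inside that span.

On a further step of the class, take 2.8 kcal/mol off the value at M06-2X/def2-TZVP, and the result estimates its reaction energy at ωB97M-V/def2-TZVP, give or take 1.0 kcal/mol, as far as that span reaches from the median; what the margin covers is the shift's spread among the counted steps, not the error of either level.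

Worked on this step, -57.0 kcal/mol less 2.8 kcal/mol makes -59.8 kcal/mol; at ωB97M-V/def2-TZVP the calculation gives -60.2 kcal/mol, a gap of 0.4 kcal/mol, inside the margin.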